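In `C=[C:9]([N:8]=[C:3]=O)[NH:5]N>>C=[C:9]=[N:8][C:3](=O)[NH:5]N`, C9 of the reactant carries three groups: a terminal methylene joined to it by a double bond, the nitrogen N8 of an isocyanate group, and the nitrogen N5 of a hydrazino group. A class here gathers steps in which the same bonds change; in this step a carbon-nitrogen bond forms, a carbon-nitrogen bond breaks, a carbon-nitrogen single bond becomes a double bond and a carbon-nitrogen double bond becomes a single bond; its fellow members are steps that start from one molecule, from a public data set, recomputed here. In the steps of one class the same bonds change and the same ones share an atom; the members have at most 10 non-hydrogen atoms. The reactant `C=[C:9]([N:8]=[C:3]=O)[NH:5]N` is an open chain with no ring as drawn, and neither C9 nor N8 carries a hydrogen. N8 is linked to C3 by a double bond, and C3 holds a doubly bonded oxygen as well, so C3 is the carbon of the isocyanate group. N5 bears one hydrogen and an amino group, and it is linked to C3 only through C9 and N8. The hydrazino group passes from C9 to C3: N5-C3 forms and N5-C9 breaks. Between these two carbons, N8-C3 drops to a single bond and C9-N8 rises to a double bond. At the saddle point the reacting atoms C9, N8, C3 and N5 form a ring of four atoms. In the product `C=[C:9]=[N:8][C:3](=O)[NH:5]N`, an isomer of the reactant, C9 bears two double bonds, one to the methylene carbon and one to N8, as a ketenimine unit, and C3 is a carbonyl carbon bearing N8 and N5. The geometries come from B3LYP-D3(BJ)/def2-SVP; the barriers, electronic energies in the gas phase, count from the minimum at the reactant end of the path. At B3LYP/def2-SVP this step's barrier is 45.1 kcal/mol, at B3LYP-D3(BJ)/def2-SVP 45.2 kcal/mol: a move by +0.1 kcal/mol. Its class, 116 steps computed alike, has a median of -0.7 kcal/mol for that change, with eight of ten from -2.3 kcal/mol to 0.0 kcal/mol: this step lies over the upper end of that span. A median move of -0.7 kcal/mol is less than the scatter around it: the allowance counts for more than the median; the barrier at B3LYP-D3(BJ)/def2-SVP of a next step computed alike is estimated by its barrier at B3LYP/def2-SVP with the class's median added, give or take 1.6 kcal/mol: the sum lay that near in eight of ten or more of the steps counted. With nothing added this step's barriers at B3LYP/def2-SVP and at B3LYP-D3(BJ)/def2-SVP lie 0.1 kcal/mol apart; the class's median added gives a sum of 44.4 kcal/mol, 0.8 kcal/mol away: within the allowance; on this step the median added makes the miss larger, not smaller; the allowance is the longer of the span's two sides from the median, so a step beyond the end nearer the median can still lie within the allowance. This step is one of the 116 steps counted.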